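In `C[C:1](C)=[CH:7][CH2:9][O:2][S@:8](=O)c1ccco1>>C[C:1](C)([CH:7]=[CH2:9])[S@@:8](=O)(c1ccco1)=[O:2]`, the bond to be made is C1-S8 and the bond to be broken is C9-O2. The step drawn here, read from left to right, is a [2,3] rearrangement of an allyl sulfinate to an allyl sulfone. In the reactant, the sulfinate sulfur S8 bears one terminal oxygen, a furan ring bound through the carbon next to its ring oxygen, and the bridging oxygen O2. O2 links S8 to the methylene carbon C9. C9 is bound to C7, a carbon bearing one hydrogen, and C7 is joined by a double bond to C1, which bears two methyl groups. At the saddle point, the reacting atoms C1, C7, C9, O2 and S8 form a ring of five atoms. In the product, C1 is a quaternary carbon bearing two methyl groups, S8 and C7. C1-C7 drops to a single bond and C7-C9 rises to a double bond, leaving a vinyl group on C1. O2-S8 rises to a double bond, and S8 is now a sulfone sulfur bearing two oxygens, the furan ring and C1. Both barriers are electronic energies in the gas phase, counted from the reactant at its lowest located minimum, on geometries from B3LYP-D3(BJ)/def2-SVP. At M06-2X/def2-TZVP this step's barrier is 38.8 kcal/mol, at ωB97M-V/def2-TZVP 36.4 kcal/mol: a move by -2.4 kcal/mol. Its class, 38 steps computed alike, has a median of -1.4 kcal/mol for that change, with eight of ten from -1.8 kcal/mol to -1.1 kcal/mol: this step lies under the lower end of that span. For a next step computed alike expect the barrier at ωB97M-V/def2-TZVP within 0.4 kcal/mol of its barrier at M06-2X/def2-TZVP plus the class's median: eight of ten or more of the counted steps lay inside. Taken as it is, this step's barrier at M06-2X/def2-TZVP misses the one at ωB97M-V/def2-TZVP by 2.4 kcal/mol; the class's median added gives a sum of 37.4 kcal/mol, 1.0 kcal/mol away: outside the allowance. This step is not among the 38 steps counted.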